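Here is the problem as it is set. You are given one step, `C[C:1]1([N:9](O)O)[C:2](C)=[CH:7]1>>C[C:1]1=[C:2](C)[CH:7]1[N:9](O)O`, in which a dihydroxyamino group changes its place on a cyclopropene ring. What is the barrier, and which of the two bonds to nitrogen is further along at the transition state? For the convention, energies are given in electronic energy at B3LYP-D3/TZVP in the gas phase, unless something else is named, and a barrier is counted from the reactant as the data set optimised it on its own. The energies are the RGD1 data set's own, at B3LYP-D3/TZVP; the set assigned the saddle point to this reaction with a trained classifier and reports no path followed from it at a DFT level; bond orders and charges are ours, at B3LYP-D3(BJ)/def2-SVP on the data set's geometries. The data set lists this step in the opposite direction: the side told here as the reactant is the one that it lists as the product, and the barrier told here is counted from the data set's own energies of the saddle point and of that side.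

Now the solution, and you begin with the drawings alone. In the reactant `C[C:2]1=[CH:7][C:1]1(C)[N:9](O)O` the ring has three carbons. C1 bears a methyl group and the nitrogen N9, C2 bears the other methyl group, and C7 bears a hydrogen. The double bond of the ring is drawn between C2 and C7. In the product `C[C:1]1=[C:2](C)[CH:7]1[N:9](O)O` the nitrogen stands on C7, and the double bond is drawn between C1 and C2. Which bonds change, then? N9-C1 breaks and C7-N9 forms. C1-C2 rises to a double bond, and C7-C2 drops to a single bond. The ring itself and both methyl groups are the same in both drawings.

What kind of transition state goes with that? The reacting atoms N9, C1 and C7 form a ring of three atoms, so the nitrogen is held between two neighbouring ring carbons.

What would you say of its shape with no computer at hand? The forecaster pictured a bridged arrangement with the nitrogen roughly equidistant from the two carbons. It reasoned that the product has the double bond with the greater number of methyl groups and should therefore lie below the reactant. From this the forecaster concluded that the breaking bond should be a little shorter than the forming one.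

At the saddle point the calculation gives N9-C1 at 2.20 Å and C7-N9 at 2.20 Å at the transition state. On the breaking bond: the forecast of 1.97 Å for N9-C1 came out 0.23 Å too short. On the forming bond: the forecast of 2.05 Å for C7-N9 came out 0.15 Å too short, which counts as a hit.

Two equal lengths tell you nothing about how far each bond has changed, and for that you need bond orders. A word on terms: by bond order is meant the Wiberg bond order in the IAO basis, by charge the IAO charge, at B3LYP-D3(BJ)/def2-SVP on the data set's geometries. The calculation gives an N9-C1 bond order of 0.30 at the transition state and a C7-N9 bond order of 0.34. How far has each come? N9-C1 stands at 70% of its change in bond order, and C7-N9 stands at 31% of its change in bond order. On the comparison that the problem asks for: at the transition state, N9-C1 is further along than C7-N9. The two ring bonds to C2 show a C1-C2 bond order of 1.33 at the transition state and a C7-C2 bond order of 1.36.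

How high is the barrier? The forecaster argued that the two hydroxyl groups should make the nitrogen a poorer donor and the bridge costlier. It thought that the small ring would keep the receiving carbon close, which should help. The forecaster judged that the two effects would balance.

For this case the calculation gives a barrier of 49.3 kcal/mol in electronic energy at B3LYP-D3/TZVP in the gas phase (above the reactant as the data set optimised it on its own). On that number: the blind forecast of 34.0 kcal/mol for the barrier in electronic energy at B3LYP-D3/TZVP in the gas phase (above the reactant as the data set optimised it on its own) came out 15.3 kcal/mol too low.

And the two sides against each other? The calculation gives a reaction energy of -4.4 kcal/mol in electronic energy at B3LYP-D3/TZVP in the gas phase (between the molecules of the two sides, each as the data set optimised it on its own). For the way back it gives a reverse barrier in electronic energy at B3LYP-D3/TZVP in the gas phase (above the product as the data set optimised it on its own) that comes to 53.7 kcal/mol.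

In short: a barrier of 49.3 kcal/mol in electronic energy at B3LYP-D3/TZVP in the gas phase (above the reactant as the data set optimised it on its own); N9-C1 further along than C7-N9 at the transition state.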